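Take the drawing and look at what sits on and next to the reacting atoms: `CS[C:5](=[S:4])[O:1][C:6]1([CH:2](F)F)CCC1>>CS[C:5]([SH:4])=[O:1].F[C:2](F)=[C:6]1CCC1`. As drawn, from left to right, this step is a Chugaev elimination.

What do you find on the left? There is one molecule, built on a four-membered carbon ring. C6 is a member of that ring and bears no hydrogen; its two ring neighbours are methylene groups. Its other two partners are O1 and C2. C2 is the carbon of a difluoromethyl group, and H2 is the one hydrogen on it. O1 is bonded to C5, and C5 carries S4 as a doubly bonded sulfur, along with a methylsulfanyl group.

And on the right? You now have two molecules. One is `F[C:2](F)=[C:6]1CCC1`: a four-membered ring with C6 doubly bonded to C2, and with two fluorines on C2. The other is `CS[C:5](=[O:1])[SH:4]`: C5 bears O1 as a carbonyl oxygen, S4 as a thiol sulfur carrying the former H2, and the methylsulfanyl group.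

Which bond is new? H2-S4 forms. Which bonds are gone? H2-C2 breaks and C6-O1 breaks, as H2 passes from C2 to S4. C2-C6 rises to a double bond, O1-C5 rises to a double bond, and C5-S4 drops to a single bond.

The two levels differ in how the energy is computed, not in the structures: the geometries are those of B3LYP-D3(BJ)/def2-SVP; a reaction energy is the difference between the separate, relaxed molecules of the two sides; electronic energies in the gas phase are used throughout. The reaction energy of this step is 21.2 kcal/mol at B3LYP-D3(BJ)/def2-SVP, 15.7 kcal/mol at B3LYP-D3(BJ)/def2-TZVP; the shift is -5.5 kcal/mol. For this class (224 counted steps), shifts run from -7.4 kcal/mol to -5.0 kcal/mol in eight cases of ten, with a median of -6.0 kcal/mol; this step, one of those counted, lies inside that span. With a further step of this class in hand, the class's rule gives that step's reaction energy at B3LYP-D3(BJ)/def2-TZVP as the one at B3LYP-D3(BJ)/def2-SVP less 6.0 kcal/mol, usually to within 1.4 kcal/mol (how far that span reaches from its median); what the margin covers is the shift's spread among the counted steps, not the error of either level. Applied to this step, the rule turns 21.2 kcal/mol into 15.2 kcal/mol (less 6.0 kcal/mol), where B3LYP-D3(BJ)/def2-TZVP gives 15.7 kcal/mol, a gap of 0.5 kcal/mol, inside the margin; taken over unchanged, the value at B3LYP-D3(BJ)/def2-SVP would lie 5.5 kcal/mol from the one at B3LYP-D3(BJ)/def2-TZVP.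

How often such an estimate holds was counted on some computed cases of the class; for further cases it may hold less often.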